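Notes for later. Bonds to make and break, read off `C[Si](C)(C)[C:4](=[CH2:5])[CH-:7][N+:1]#[C:2]C>>C[Si](C)(C)[C:4]1=[CH:7][N:1]=[C:2](C)[CH2:5]1`: C2-C5 forms, the one new bond. As drawn, from left to right, this step is a 1,5-electrocyclisation of a C-vinyl nitrile ylide. Nothing breaks outright; the other drawn changes are changes of bond order. One molecule stands on each side, with the same atoms. The reactant is an open chain with two formal charges, plus on N1 and minus on C7. N1 carries a triple bond to C2, and C2 carries a methyl group. C7 bears one hydrogen and is bonded to C4. C4 carries the trimethylsilyl group and a double bond to C5, a methylene end. The product is a neutral five-membered ring with one nitrogen, and both formal charges are gone. C2-N1 drops to a double bond. C4-C5 drops to a single bond. C7-C4 rises to a double bond. C5 is the one ring atom in the product with no double bond. C2 has three neighbours in the product: N1, its methyl carbon and C5. Reaction energies are differences between the reactant and the product, each at its lowest located minimum; the comparison is of electronic energies in the gas phase; one set of geometries, optimised at B3LYP-D3(BJ)/def2-SVP, serves both levels. This step's reaction energy is -42.3 kcal/mol at B3LYP-D3(BJ)/def2-SVP and -52.1 kcal/mol at ωB97M-V/def2-TZVP; that is a shift of -9.8 kcal/mol. Over 99 counted steps of this class, the shift has a median of -8.9 kcal/mol, eight of ten from -9.8 kcal/mol to -7.5 kcal/mol; this step, one of those counted, lies at the lower end of that span. Given a further step of the class, the reaction energy at ωB97M-V/def2-TZVP is estimated as the one at B3LYP-D3(BJ)/def2-SVP less 8.9 kcal/mol, give or take 1.4 kcal/mol, that span's farthest reach from its median; that margin is on the change of level alone. This step by the rule: -42.3 kcal/mol less 8.9 kcal/mol comes to -51.2 kcal/mol; the value computed at ωB97M-V/def2-TZVP is -52.1 kcal/mol; the difference, 0.9 kcal/mol, is inside the margin.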